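Reading `C[C:8]1=[C:3](C)[C@H:4](CC#N)[C:5]1=O>>C[C:8](/[C:3](C)=[CH:4]\CC#N)=[C:5]=O`, the one bond that has to break is C5-C4, and the other changes drawn there lie between atoms already joined. The step drawn here, read from left to right, is an electrocyclic ring opening of a cyclobutenone to a vinylketene. The reactant is a four-membered ring of C8, C3, C4 and C5, with a double bond between C8 and C3 and a ketone carbonyl at C5. A methyl group stands on C8 and another on C3. C4 is the one saturated ring carbon and a stereocentre, bearing a single hydrogen and a cyanomethyl arm, which is a methylene group capped by a cyano group. The product is an open chain. C5-C4 is lost, and the two ends of that bond now stand apart in the chain, with C8 and C3 between them. C8-C3 drops to a single bond. C3-C4 rises to a double bond, which removes the stereocentre and makes C4 an alkene carbon bearing its hydrogen and the cyanomethyl arm. C5-C8 rises to a double bond. C5 is now the middle carbon of a ketene, double-bonded to C8 on one side and to its oxygen on the other. The ketene and the new alkene are joined through C8-C3. Reaction energies are differences between the reactant and the product, each at its lowest located minimum; both levels are run on one set of geometries, from B3LYP-D3(BJ)/def2-SVP; the comparison is of electronic energies in the gas phase. At B3LYP-D3(BJ)/def2-SVP this step's reaction energy is 7.1 kcal/mol; at ωB97M-V/def2-TZVP it is 8.1 kcal/mol; that is a shift of +1.0 kcal/mol. Within the class, over 919 counted steps, shifts run from +1.2 kcal/mol to +4.1 kcal/mol in eight cases of ten, with a median of +2.6 kcal/mol; this step, one of those counted, lies under that span. As to a further step of the class, its reaction energy at B3LYP-D3(BJ)/def2-SVP plus 2.6 kcal/mol stands for the one at ωB97M-V/def2-TZVP, give or take 1.5 kcal/mol (how far that span reaches from its median); the margin tells how well the one level can stand in for the other in this class, not how accurate either is. This step by the rule: 7.1 kcal/mol plus 2.6 kcal/mol comes to 9.7 kcal/mol, against 8.1 kcal/mol at ωB97M-V/def2-TZVP; the two values lie 1.6 kcal/mol apart, outside the margin.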